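The groups next to the reacting atoms can be read off the reaction as drawn, `[CH3:7][OH:1].C1COC([C:3](C2CC2)=[O:6])O1>>[CH2:7]=[O:1].C1COC([C@H:3](C2CC2)[OH:6])O1`.

As drawn, from left to right, this step is an uncatalysed transfer of two hydrogens from an alcohol to a carbonyl group.

The alcohol is methanol: C7 bears O1, H7 and two further hydrogens, and O1 bears H1. The other reactant is a ketone. Its carbonyl carbon C3 is double-bonded to O6 and carries a cyclopropyl group and a dioxolane ring, attached through the ring carbon that stands between the two ring oxygens. That ring carbon bears a hydrogen of its own. H7 passes from C7 to C3: H7-C7 breaks and H7-C3 forms. H1 passes from O1 to O6: O1-H1 breaks and H1-O6 forms. C7-O1 rises to a double bond, and formaldehyde is the product on that side. C3-O6 drops to a single bond. In the other product, an alcohol, C3 bears the former H7, the hydroxyl oxygen O6, the cyclopropyl group and the dioxolane ring. These four groups differ, and C3 is a stereocentre drawn in a single configuration.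

One level serves throughout, B3LYP-D3(BJ)/def2-SVP, and the energies are electronic; the zero of every barrier is the separated molecules; nothing was optimised in a solvent model: the gas-phase geometries are kept, and the energy in such a model is computed on them as they are.

In a conductor-like polarizable continuum model of acetonitrile this step's barrier is 22.8 kcal/mol; in the SMD (solvation model based on density) continuum model of acetonitrile it is 21.9 kcal/mol, and the shift is -0.9 kcal/mol.

With 249 steps of this class counted, the barrier shifts by a median of -0.8 kcal/mol, in eight of ten steps by -1.0 kcal/mol to -0.5 kcal/mol; this step is one of the counted; it lies within that span.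

Should a further step of the class come up, take 0.8 kcal/mol off the value in the conductor-like model of acetonitrile, and the result estimates that step's barrier in the SMD model of acetonitrile, the margin being 0.3 kcal/mol, the span's greatest distance from the median; the margin is as wide as the shift scatters in the class and says nothing of a model's accuracy.

On the present step 22.8 kcal/mol less 0.8 kcal/mol comes out at 22.0 kcal/mol, beside 21.9 kcal/mol computed in the SMD model of acetonitrile; the two lie 0.1 kcal/mol apart, inside the margin; with nothing taken off the gap would be 0.9 kcal/mol. On the same geometries the more reliable ωB97M-V/def2-TZVP puts this step's gas-phase barrier 9.6 kcal/mol higher than B3LYP-D3(BJ)/def2-SVP does.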